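Question: for the addition of `[N-]=[N+]=Nc1ccc(C(F)(F)F)cc1` to `C=CC(=O)OC` giving `COC(=O)[C@H]1CN=NN1c1ccc(C(F)(F)F)cc1`, how high is the barrier, how long are the two new bonds at the saddle point, and where on the path does that saddle point lie?

The forecaster could see the drawn structures, the list of bonds that change, the s-cis arrangement of the transition state, and the level and medium for which the answer was wanted. It could see no energy, no length and no bond order from the calculation. In the drawing the reaction is `FC(F)(F)c1ccc([N:2]=[N+:9]=[N-:5])cc1.COC(=O)[CH:3]=[CH2:1]>>COC(=O)[C@@H:3]1[N:2](c2ccc(C(F)(F)F)cc2)[N:9]=[N:5][CH2:1]1`. N2 carries the ring with the trifluoromethyl group, N9 is the middle nitrogen, and N5 is the free end of the chain of three nitrogens. C3 carries the ester group and C1 is the methylene end of the alkene. N2-C3 forms and N5-C1 forms, so a ring of three nitrogens and two carbons closes. For what follows, partner A is `[N-:5]=[N+:9]=[N:2]c1ccc(C(F)(F)F)cc1`, which bears N2, N5 and N9, and partner B is `[CH2:1]=[CH:3]C(=O)OC`, which bears C1 and C3.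

The forecaster reasoned that the free end N5 and the unsubstituted carbon C1 would meet readily, because it thought C1 to be the site at which the alkene takes up electrons best. It therefore expected N5-C1 to be the shorter of the two contacts at the saddle point. N2-C3 joins two atoms that each carry a substituent, and the forecaster expected this contact to stay longer. On the barrier, the forecaster argued that the chain of three nitrogens would have to bend and that both molecules would give up some conjugation on the way. The forecaster assumed that the count would start from a weakly bound complex of the two molecules. On the position of the saddle point, the forecaster reasoned that both contacts should still be long there and that the reaction should release energy, so that the saddle point would come early.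

Now the optimised structures. The reacting atoms form a ring of five at the saddle point, and the path has a single stage. The vibration that carries the system over the top is identified by a single imaginary frequency of 408i cm-1. In the optimised saddle point the contact between the two substituted atoms appears as N2-C3 measuring 2.20 Å at the transition state. The forecast of 2.35 Å for N2-C3 was 0.15 Å too long, which counts as a hit. The contact at the two unsubstituted ends is found as N5-C1 measuring 1.98 Å. On this second length, the forecast of 2.15 Å for N5-C1 was 0.17 Å too long. For scale, the finished ring has N2-C3 measuring 1.46 Å at the product end of the path and N5-C1 measuring 1.48 Å.

Energies need a convention: barriers are counted from the complex of the two partners; unless something else is named they are given in electronic energy, in the gas phase, at ωB97M-V/def2-TZVP//B3LYP-D3(BJ)/def2-SVP. One part of the question about the barrier is what it costs to bring each molecule into the shape it has at the saddle point. Here the electronic distortion energy of partner A at B3LYP-D3(BJ)/def2-SVP in the gas phase, 24.2 kcal/mol, is larger than that of partner B, 7.5 kcal/mol. The reward for paying this cost is an electronic interaction energy of -22.5 kcal/mol between the two distorted partners at the transition state at B3LYP-D3(BJ)/def2-SVP in the gas phase. The same structures can be evaluated with several functionals. The outcome is that keeping the structures of the saddle point and of the minima on both sides as B3LYP-D3(BJ)/def2-SVP gave them, the barrier in electronic energy above the complex of the two partners in the gas phase is 18.4 kcal/mol at B3LYP-D3(BJ)/def2-SVP, 20.7 kcal/mol at B3LYP-D3(BJ)/def2-TZVP, 25.2 kcal/mol at M06-2X/def2-TZVP, 17.4 kcal/mol at PBE0-D3(BJ)/def2-SVP and 23.1 kcal/mol at ωB97M-V/def2-TZVP. The last of these is the value that was asked for. Regarding the height of the climb, the blind forecast of 21.0 kcal/mol for the barrier in electronic energy above the complex of the two partners at ωB97M-V/def2-TZVP//B3LYP-D3(BJ)/def2-SVP in the gas phase was 2.1 kcal/mol too low. Beyond the saddle point the path ends in the ring, with a -21.3 kcal/mol reaction energy in electronic energy between the minima at the two ends of the path at ωB97M-V/def2-TZVP//B3LYP-D3(BJ)/def2-SVP in the gas phase.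

What remains is how far along the path the saddle point sits. This is read from bond orders, and the charges are IAO charges and the bond orders are of Wiberg's kind, in the IAO basis, at B3LYP-D3(BJ)/def2-SVP. For the individual contacts, N2-C3 has made 31% of its change in bond order at the transition state, and N5-C1 has made 46% of its change in bond order. Over both, the two forming bonds have made 38% of their change in bond order on average. The alkene and the nitrogen chain at that point show a C3-C1 bond order of 1.46 and an N2-N9 bond order of 1.38. As to the place of the saddle point on the path, the blind forecast that the transition state would be early holds: the transition state is early.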